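`C/[N+:5]([CH2-:9])=[CH:4]/C#N.C1CC1[CH:6]=[CH2:3]>>C[N:5]1[CH2:9][CH2:3][C@@H:6](C2CC2)[C@@H:4]1C#N`

`C/[N+:5]([CH2-:9])=[CH:4]/C#N.NC(=O)[CH:6]=[CH2:3]>>C[N:5]1[CH2:9][CH2:3][C@H:6](C(N)=O)[C@H:4]1C#N`

One class holds both reactions shown: taken from left to right as drawn, either one is a 1,3-dipolar cycloaddition of an azomethine ylide to an alkene.

The cyclopropyl member and the carbamoyl member share one left-hand molecule, the azomethine ylide `C/[N+:5]([CH2-:9])=[CH:4]/C#N`. In it, N5 bears a methyl group and a formal positive charge, C9 is a methylene carbon with a formal negative charge, and C4 bears a cyano group and a double bond to N5. The second left-hand molecule is an alkene, `C1CC1[CH:6]=[CH2:3]` in the cyclopropyl member and `NC(=O)[CH:6]=[CH2:3]` in the carbamoyl member; C3 is its methylene end and C6 is the carbon that bears the substituent. The right-hand side holds one molecule, `C[N:5]1[CH2:9][CH2:3][C@@H:6](C2CC2)[C@@H:4]1C#N` in the cyclopropyl member and `C[N:5]1[CH2:9][CH2:3][C@H:6](C(N)=O)[C@H:4]1C#N` in the carbamoyl member. Each product is a pyrrolidine, a saturated five-membered ring with one nitrogen atom. The ring runs through N5, C9, C3, C6 and C4. Two bonds are new on the right-hand side: C4-C6 and C9-C3. C6-C3 drops to a single bond. The double bond at N5 is gone, and so are the formal charges on N5 and C9. The one changed group stands on C6: a cyclopropyl ring joined through one of its three carbons in the cyclopropyl member, and a carbamoyl group joined through its carbonyl carbon in the carbamoyl member. On both sides of each reaction, this group sits directly on an atom whose bonds change.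

Reaction energies are ranked with their signs, the more negative being the lower, and not ranked at 1.0 kcal/mol or less apart; reactants and products keep the structures optimised at B3LYP-D3(BJ)/def2-SVP, where their harmonic frequencies are computed as well; the level B3LYP-D3(BJ)/def2-SVP and the gas phase are common to the four reaction energies; either member's reaction energy is a difference between the separate, relaxed molecules of the two sides: right-hand side less left-hand side; in the zero-point-corrected energy each molecule's electronic energy is raised by the zero-point energy of its harmonic vibrations.

The reaction energies in electronic energy are -57.1 kcal/mol (the cyclopropyl member) and -59.4 kcal/mol (the carbamoyl member): a difference of 2.3 kcal/mol, and the carbamoyl member lies lower.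

For the reaction energy in the zero-point-corrected energy the calculation returns -51.9 kcal/mol for the cyclopropyl member and -53.8 kcal/mol for the carbamoyl member; the carbamoyl member's reaction energy is the lower of the two, by 1.9 kcal/mol.

The difference, the carbamoyl member's reaction energy less the cyclopropyl member's, is what a formal exchange would cost or give: the carbamoyl member's reaction forwards together with the cyclopropyl member's backwards.

The shifts from electronic energy to the zero-point-corrected energy are +5.2 kcal/mol (the cyclopropyl member) and +5.6 kcal/mol (the carbamoyl member); the difference between the two changes by 0.4 kcal/mol, from -2.3 kcal/mol to -1.9 kcal/mol.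

The count for this class covers 381 pairs built from 354 reactions: one reaction energy shifts by 5.2 kcal/mol and a pair's difference by 0.3 kcal/mol (median sizes); in eight pairs out of ten the difference changes by 0.6 kcal/mol at most; 298 pairs can be ranked in electronic energy, and in the zero-point-corrected energy the ranking is unchanged in 289, reversed in none and lost, as too close, in 9; this pair is part of that count.

On a further pair from this class, carry the difference in electronic energy over unchanged; eight times out of ten the difference in the zero-point-corrected energy lies within 0.6 kcal/mol of that; in 289 of the 298 ranked pairs the lower member stays the same; for a single reaction energy the median shift is 5.2 kcal/mol, two times the difference's 0.3 kcal/mol or more; agreement between the two settings is counted; the accuracy of the harmonic treatment is a separate matter.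

This pair: a change of 0.4 kcal/mol in the difference, within the 0.6 kcal/mol that covers eight pairs in ten; and the carbamoyl member keeps the lower reaction energy from electronic energy to the zero-point-corrected energy.

How often such an estimate holds was counted on some computed cases of the class; for further cases it may hold less often.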